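How far along its path does the saddle point of the step `[CH:1]#[N+:9][NH-:6].C=CCN1C(=O)[CH:7]=[CH:3]C1=O>>C=CCN1C(=O)[C@H:7]2[CH:1]=[N:9][NH:6][C@H:3]2C1=O` lie, how does that position go with the reaction energy, and where does this step stand among the steps of its class?

Two bonds have to be made, C1-C7 and N6-C3, and nothing is drawn as breaking outright. Two drawn bonds change order: C1-N9 drops to a double bond and C7-C3 drops to a single bond. N9-N6 is drawn as a single bond on both sides of the arrow.

The step drawn here, read from left to right, is a 1,3-dipolar cycloaddition of a nitrile imine to an alkene.

One reactant, `[CH:1]#[N+:9][NH-:6]`, is a chain of three heavy atoms. C1 carries one hydrogen and a triple bond to N9; N9 carries the formal positive charge and is joined to N6; N6 carries one hydrogen and the formal negative charge. Each end of the chain thus bears hydrogen alone.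

The other reactant, `C=CCN1C(=O)[CH:7]=[CH:3]C1=O`, is a five-membered cyclic imide with an allyl group on its nitrogen. C7 and C3 are the two ring carbons joined by the double bond, and each bears one hydrogen. Each of them is also bonded to a carbonyl carbon of the imide. Beyond each carbonyl carbon lies the imide nitrogen, with the allyl group on it. The double bond of the allyl group has no labelled atom and is drawn unchanged in the product.

Read across the arrow, C1 joins C7 and N6 joins C3, so the two ends of the chain close onto the two alkene carbons. At the saddle point the reacting atoms C1, N9, N6, C3 and C7 form a ring of five atoms.

The drawn product, `C=CCN1C(=O)[C@H:7]2[CH:1]=[N:9][NH:6][C@H:3]2C1=O`, has a second ring fused to the imide ring, and C7 and C3 are the atoms the two rings share. Each of these two carbons keeps one hydrogen and is drawn with a defined configuration. C1 keeps its hydrogen and has a double bond to N9, N6 keeps its hydrogen, and both formal charges are gone.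

The open questions are the energies along this path and the progress of C1-C7 and N6-C3 at the saddle point.

Energies are electronic, at B3LYP-D3(BJ)/def2-SVP in the gas phase, counted from the complex of the two partners; how far a bond has come means the share made of its change in Wiberg bond order between the path's two ends. The barrier comes to 5.7 kcal/mol, the reaction energy to -56.1 kcal/mol. The saddle point in numbers: C1-C7 2.32 Å (bond order 0.25) and N6-C3 2.38 Å (bond order 0.22). There the two forming bonds have come 23% of their way on the mean; in its class, 273 steps computed alike, the median is 23% and eight of ten lie between 19% and 26%: this step lies inside that span. Cut in two at their median reaction energy, -56.0 kcal/mol, these steps part so: the more downhill half has its saddle points at a median of 22%, the other half at 25%: in this class the bonds have come less far at the saddle points of the more downhill steps; this step is of the more downhill half. The 87 classes computed alike, cut in three by their median reaction energies: in the most downhill third (-107.9 kcal/mol to -31.5 kcal/mol) the classes' saddle points lie at a median of 27%, in the middle third at 39%, in the third at the uphill end (-9.5 kcal/mol to +39.7 kcal/mol) at 51%; this step's class, at -56.0 kcal/mol, is of the first third; for related steps textbooks know this direction, the more downhill the earlier the saddle point, as the Hammond postulate.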